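`C[C:8]1=[C:5](c2cccc(F)c2)[C@@H:1]2CC[C@H:2]1[C:4]2=[O:6]>>C[C:8]1=[CH:2]CC[CH:1]=[C:5]1c1cccc(F)c1.[C-:4]#[O+:6]`

`C[C:8]1=[C:5](C=O)[C@H:1]2CC[C@@H:2]1[C:4]2=[O:6]>>C[C:8]1=[CH:2]CC[CH:1]=[C:5]1C=O.[C-:4]#[O+:6]`

The pair shown is made of two reactions of a single class: from left to right as drawn, a cheletropic loss of carbon monoxide from a cyclic ketone to a diene each time.

In both reactions the left-hand side is one bicyclic ketone, and the right-hand side is two molecules: a six-membered carbon ring and carbon monoxide, made up of C4 and O6. On the left, the bridgehead atoms C1 and C2 are joined by three bridges. One is C4 alone, double-bonded to O6; one is a pair of methylene carbons; and one is C5 and C8, linked by a double bond, with C5 bonded to C1 and C8 to C2. C8 carries a methyl group in both members.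

Two bonds break: C1-C4 and C2-C4. Neither right-hand side has a bond between atoms that are unbonded on its left-hand side. C4-O6, a double bond on the left, is drawn as a triple bond on the right, with a negative formal charge on C4 and a positive one on O6. C1-C5 rises to a double bond, C8-C2 rises to a double bond, and C5-C8 drops to a single bond, which gives a diene running through C1, C5, C8 and C2.

The one group changed is the substituent on C5: a 3-fluorophenyl group in the 3-fluorophenyl member, a formyl group in the formyl member. On each side that group sits directly on C5, itself an atom whose bonds change. On the left C5 is next to C1, which loses its bond to C4; on the right C5 is an inner carbon of the diene.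

Lower means more negative or less positive, and a lower member is named only where the two differ by more than 1.0 kcal/mol; gas phase and electronic energy are common to the four reaction energies; both reaction energies are defined alike: the difference between the separate, relaxed molecules of the two sides, with the left-hand side subtracted; structures are not part of the comparison: reactants and products are those optimised at B3LYP-D3(BJ)/def2-SVP for both levels.

The reaction energies at M06-2X/def2-TZVP are 8.1 kcal/mol (the 3-fluorophenyl member) and 6.4 kcal/mol (the formyl member); the two differ by 1.7 kcal/mol, with the formyl member the lower.

For the reaction energy at ωB97M-V/def2-TZVP the calculation returns 10.1 kcal/mol for the 3-fluorophenyl member and 8.8 kcal/mol for the formyl member, so that the formyl member lies 1.3 kcal/mol lower.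

Run the formyl member's reaction forwards and the 3-fluorophenyl member's backwards, on paper: the energy of that exchange is the formyl member's reaction energy less the 3-fluorophenyl member's.

From M06-2X/def2-TZVP to ωB97M-V/def2-TZVP, +2.0 kcal/mol is the shift of the 3-fluorophenyl member's reaction energy and +2.4 kcal/mol that of the formyl member's; the difference between the two changes by 0.4 kcal/mol, from -1.7 kcal/mol to -1.3 kcal/mol.

For 320 pairs from 264 reactions of the class, by size, reaction energies shift by 1.8 kcal/mol in the median and differences change by 0.3 kcal/mol; eight in ten differences change by no more than 0.5 kcal/mol; a lower member can be named at M06-2X/def2-TZVP in 173 pairs: at ωB97M-V/def2-TZVP the same member is lower in 154, the other in none, and the call is too close in 19; this pair is part of that count.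

On a further pair from this class, take the difference at ωB97M-V/def2-TZVP to be its value at M06-2X/def2-TZVP: within 0.5 kcal/mol of that value eight times out of ten; the lower member stays the lower in 154 of 173 pairs that can be ranked; one reaction energy alone shifts by 1.8 kcal/mol in the median, at least double the 0.3 kcal/mol of a difference; whether either level is right in itself, these counts do not say.

Carried over unchanged, this pair's difference would be off by 0.4 kcal/mol, within the 0.5 kcal/mol allowed; and the formyl member keeps the lower reaction energy from M06-2X/def2-TZVP to ωB97M-V/def2-TZVP.

How often such an estimate holds was counted on some computed cases of the class; for further cases it may hold less often.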